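`C[CH:7]([C:3](=O)O)[NH:5][CH:1]=[CH2:9]`

C3-C9 is the bond to be made, and it forms in this step. C7-C3 breaks in the same step: `C[CH:7]([C:3](=O)O)[NH:5][CH:1]=[CH2:9]>>C[CH-:7]/[NH+:5]=[CH:1]\[CH2:9][C:3](=O)O`. A carbon-carbon bond forms, a carbon-carbon bond breaks, a carbon-nitrogen single bond becomes a double bond and a carbon-carbon double bond becomes a single bond: this pattern the step shares with the other members of its class, steps that start from one molecule, all from a public data set, all recomputed alike. Membership goes by the changing bonds and by which of them share an atom, not by what else the molecule bears; the largest member has 9 non-hydrogen atoms.

The reactant is a single molecule, alanine with a vinyl group on its nitrogen. C7 is the alpha carbon of the amino acid: it bears a methyl group, one hydrogen, N5 and the carboxylic acid carbon C3. N5 bears one hydrogen and links C7 to the vinyl group, whose inner carbon is C1 and whose outer carbon, C9, is a bare methylene end. The acid group starts on C7 and ends on C9, which lies three bonds from C7 through N5 and C1. In the product, C9 is a methylene carbon carrying the acid group, and C1-C9 drops to a single bond. C1 bears one hydrogen and a double bond to N5, and N5 has a formal positive charge beside its hydrogen. C7, stripped of the acid group, has a formal negative charge and bears its methyl group and one hydrogen. The reactant carries no formal charges; the product has two, on neighbouring atoms.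

Electronic energies in the gas phase, barriers from the minimum at the reactant end of the path; both levels on geometries from B3LYP-D3(BJ)/def2-SVP. From M06-2X/def2-TZVP to ωB97M-V/def2-TZVP this step's barrier goes from 46.7 kcal/mol to 46.9 kcal/mol: by +0.2 kcal/mol. Over 38 steps of the class, computed alike, that change has a median of +0.4 kcal/mol; its middle eight tenths run from -1.2 kcal/mol to +1.5 kcal/mol: this step lies inside that span. In the median the class hardly moves, by +0.4 kcal/mol: what matters is the allowance; the barrier at ωB97M-V/def2-TZVP of a next step computed alike is estimated by its barrier at M06-2X/def2-TZVP with the class's median added, give or take 1.6 kcal/mol: in the class itself that held for eight of ten or more of the steps. Two distances for this step: 0.2 kcal/mol between its barriers at M06-2X/def2-TZVP and at ωB97M-V/def2-TZVP as they stand, 0.2 kcal/mol once the median is added (47.1 kcal/mol): the latter is within the allowance. This step is one of the 38 steps counted.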